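`O=[C:5]=[CH:9]Cl.CC(C)OC[CH:1]=[O:2]`

The job is two new bonds and two double bonds reduced: C9-C1 forms, C5-O2 forms, C9-C5 drops to a single bond and C1-O2 drops to a single bond. No atom leaves, and both partners end up whole in one product: `O=[C:5]=[CH:9]Cl.CC(C)OC[CH:1]=[O:2]>>CC(C)OC[C@@H:1]1[C@@H:9](Cl)[C:5](=O)[O:2]1`.

The first partner is chloroketene, `O=[C:5]=[CH:9]Cl`. C5 is its central carbon, doubly bound on one side to an oxygen that carries no label and on the other side to C9. C9 is the end carbon, and it carries one chlorine and one hydrogen. The second partner is isopropoxyacetaldehyde, `CC(C)OC[CH:1]=[O:2]`. C1 is its formyl carbon, doubly bound to O2 and carrying one hydrogen. Next to C1 stands a methylene carbon, and that methylene carries the isopropoxy group through the ether oxygen.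

The product, `CC(C)OC[C@@H:1]1[C@@H:9](Cl)[C:5](=O)[O:2]1`, is a single molecule with one ring. That ring has four members: three carbons and one oxygen. Walking round it gives C1, C9, C5, O2 and back to C1. C5 keeps the unlabelled oxygen as a carbonyl group outside the ring, and with O2 as its ring oxygen this makes the ring a cyclic ester. The chlorine ends up on C9, the ring carbon next to the carbonyl carbon C5, and it still shares that carbon with its hydrogen. The methylene with its isopropoxy group ends up on C1, the ring carbon bound to O2, and C1 keeps its hydrogen. Chlorine and side chain thus stand on neighbouring ring carbons. The side chain itself comes through with its atoms joined as they were in the aldehyde. In the drawn product, C1 and C9 each carry four different groups, and the drawing gives a definite configuration at both.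

As drawn, this reaction is a [2+2] cycloaddition of a ketene with a carbonyl compound to a beta-lactone; a card of that class is counted over 30 such reactions that we have computed ourselves, each with a path that joins its two ends; all of them pair a monosubstituted ketene with an aliphatic aldehyde, vary in the group on the ketene's end carbon and in the group on the methylene carbon beside the formyl group, and have a halogen and a group bound through O, N, S or Se as their varied groups. A barrier counts from the separated molecules; all energies are electronic, at ωB97M-V/def2-TZVP//B3LYP-D3(BJ)/def2-SVP in the gas phase. The card's barriers have a median of 16.5 kcal/mol; eight of ten lie between 10.9 kcal/mol and 19.7 kcal/mol. How far such an estimate carries, the members show: left out in turn and given the median of the others, they are missed by 3.2 kcal/mol on the mean; for 40% of them the estimate lies within two kcal/mol. Made without this reaction, the estimate is 16.7 kcal/mol. The barrier from the calculation itself is 15.4 kcal/mol. That lies inside the span of the card's middle eight tenths. The estimate missed by 1.3 kcal/mol, too high; that is smaller than the card's mean error of 3.2 kcal/mol. At the saddle point, for C9-C1 eight of ten of the card's reactions have 2.22 Å to 2.50 Å, the card estimates 2.35 Å, and the calculation gives 2.36 Å; for C5-O2 eight of ten of the card's reactions have 1.63 Å to 1.90 Å, the card estimates 1.79 Å, and the calculation gives 1.77 Å. By how far its bonds have changed, this is an early transition state.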